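On the board we have `O=[N+]([O-])/[CH:2]=[CH:3]/[CH:8]=[CH2:6].Brc1ccc(C[CH:4]=[O:9])cc1>>O=[N+]([O-])[C@H:2]1[CH:3]=[CH:8][CH2:6][O:9][C@@H:4]1Cc1ccc(Br)cc1`. The nitro group sits on C2, and C3 stands next to it. C8 joins C3 to the methylene end C6. In the other molecule C4 is the aldehyde carbon, double-bonded to O9 and bearing the bromobenzyl group. Two bonds form, C2-C4 and C6-O9, so a ring of six atoms closes. C3-C8 rises to a double bond, while C2-C3, C8-C6 and C4-O9 each drop to a single bond.

The step drawn here, read from left to right, is a hetero-Diels-Alder reaction of a diene with a heterodienophile.

What should we look for before any numbers go up? The forecaster reasoned that an aldehyde with no Lewis acid on its oxygen should be a poor partner for the diene. The barrier should carry that cost, in the forecaster's view. The forecaster reasoned that the strong carbonyl pi bond would leave a smaller gain than an all-carbon cycloaddition. The forecaster assumed that the conjugation of the nitro group with the diene would be lost too. Two new sigma bonds against two lost pi bonds should still leave the step downhill.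

Now we agree on our footing. Unless the sentence names something else, read every energy as electronic energy at ωB97M-V/def2-TZVP on geometries from B3LYP-D3(BJ)/def2-SVP in the gas phase and every barrier as measured from the separated molecules.

The calculation finds a barrier that comes to 20.5 kcal/mol above the separated molecules, in electronic energy at ωB97M-V/def2-TZVP//B3LYP-D3(BJ)/def2-SVP in the gas phase. Turning to that climb, the blind forecast of 23.0 kcal/mol for the barrier in electronic energy above the separated molecules at ωB97M-V/def2-TZVP//B3LYP-D3(BJ)/def2-SVP in the gas phase proved 2.5 kcal/mol too high.

Now we walk through the kinds of energy for the same saddle point. Next on the board stands a barrier that comes to 23.1 kcal/mol above the separated molecules, in electronic energy with zero-point energy at ωB97M-V/def2-TZVP//B3LYP-D3(BJ)/def2-SVP in the gas phase. Then comes a barrier that comes to 22.0 kcal/mol above the separated molecules, in enthalpy at ωB97M-V/def2-TZVP//B3LYP-D3(BJ)/def2-SVP in the gas phase. After that we write a barrier that comes to 37.8 kcal/mol above the separated molecules, in free energy (harmonic, 1 atm) at ωB97M-V/def2-TZVP//B3LYP-D3(BJ)/def2-SVP in the gas phase.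

The treatment of low modes after Grimme gives each vibration an entropy between that of a harmonic oscillator and that of a free rotor, closer to the rotor the softer the vibration, while zero-point energy and enthalpy stay harmonic. With it we get a barrier that comes to 38.4 kcal/mol above the separated molecules, in free energy (low modes after Grimme, 1 atm) at ωB97M-V/def2-TZVP//B3LYP-D3(BJ)/def2-SVP in the gas phase. The change of standard state brings us to a barrier that comes to 35.9 kcal/mol above the separated molecules, in free energy (harmonic, 1 M) at ωB97M-V/def2-TZVP//B3LYP-D3(BJ)/def2-SVP in the gas phase. Its partner entry is a barrier that comes to 36.5 kcal/mol above the separated molecules, in free energy (low modes after Grimme, 1 M) at ωB97M-V/def2-TZVP//B3LYP-D3(BJ)/def2-SVP in the gas phase.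

Where does the count start? Counted from the complex of the two partners the barrier in electronic energy at B3LYP-D3(BJ)/def2-SVP in the gas phase is 9.4 kcal/mol higher than counted from the separated molecules. Keep basis-set superposition in mind: with a double-zeta basis, partners that sit close use each other's basis functions, so the complex and the saddle point both come out a few kcal/mol too low relative to the separated molecules.

Back on our own footing, the calculation has a barrier that comes to 27.3 kcal/mol above the complex of the two partners, in electronic energy at ωB97M-V/def2-TZVP//B3LYP-D3(BJ)/def2-SVP in the gas phase. The same start gives a barrier that comes to 32.8 kcal/mol above the complex of the two partners, in free energy (harmonic, 1 atm) at ωB97M-V/def2-TZVP//B3LYP-D3(BJ)/def2-SVP in the gas phase.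

Where does the step lead? The path ends with a reaction energy of -22.7 kcal/mol between the minima at the two ends of the path, in electronic energy at ωB97M-V/def2-TZVP//B3LYP-D3(BJ)/def2-SVP in the gas phase. The geometry method gives a reaction energy of -19.3 kcal/mol between the minima at the two ends of the path, in electronic energy at B3LYP-D3(BJ)/def2-SVP in the gas phase. The two sides stand at a reaction energy of -29.5 kcal/mol between the separate, relaxed molecules of the two sides, in electronic energy at ωB97M-V/def2-TZVP//B3LYP-D3(BJ)/def2-SVP in the gas phase. The blind forecast of -15.0 kcal/mol for the reaction energy in electronic energy between the separate, relaxed molecules of the two sides at ωB97M-V/def2-TZVP//B3LYP-D3(BJ)/def2-SVP in the gas phase proved 14.5 kcal/mol too high.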